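Which bonds have to be made and broken, and between which labelled atoms, to read `CC(=O)O/[CH:9]=[CH:4]/[CH:8]=[CH2:2].C=C[CH:3]=[O:6]>>C=C[C@H:3]1[CH2:2][CH:8]=[CH:4][C@@H:9](OC(C)=O)[O:6]1` from left to right?

The step drawn here, read from left to right, is a hetero-Diels-Alder reaction of a diene with a heterodienophile.

C2-C3 and C9-O6 are the two bonds to be made, and both are new on the product side. No pair of bonded atoms comes apart outright. What is gone are three double bonds: C2-C8, C4-C9 and C3-O6 each drops to a single bond, and C8-C4 rises to a double bond. On the left stand two molecules. The diene `[CH2:2]=[CH:8]/[CH:4]=[CH:9]/OC(C)=O` is an open chain of four carbons, running from the methylene end C2 through C8 and C4 to C9, and C9 carries an acetoxy group through that group's oxygen. The heterodienophile `C=C[CH:3]=[O:6]` is acrolein, an aldehyde whose carbonyl carbon C3 bears a hydrogen and a vinyl group and whose carbonyl oxygen is O6. On the right stands one molecule, `C=C[C@H:3]1[CH2:2][CH:8]=[CH:4][C@@H:9](OC(C)=O)[O:6]1`, a six-membered ring of five carbons and one oxygen. In this ring O6 lies between C3 and C9, and C2 is a methylene group. C9 now bears two oxygens, O6 and that of the acetoxy group, and C3 and C9 are stereocentres as drawn.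

Both levels are run on one set of geometries, from B3LYP-D3(BJ)/def2-SVP; all energies are electronic energies in the gas phase; by reaction energy is meant the difference between the separate, relaxed molecules of the two sides. The reaction energy of this step is -25.2 kcal/mol at B3LYP-D3(BJ)/def2-SVP, -18.3 kcal/mol at B3LYP-D3(BJ)/def2-TZVP: the reaction energy shifts by +6.9 kcal/mol. Within the class, over 648 counted steps, the same change of level shifts the reaction energy by +6.6 kcal/mol in the median, by +4.2 kcal/mol to +7.8 kcal/mol in eight of ten; this step, one of those counted, lies inside that span. On a further step of the class, the estimate of the reaction energy at B3LYP-D3(BJ)/def2-TZVP is the value at B3LYP-D3(BJ)/def2-SVP plus 6.6 kcal/mol, allowing 2.4 kcal/mol, as far as that span reaches from the median; such a margin covers the move from one level to the other and says nothing of the error left at the second. On this step: -25.2 kcal/mol plus 6.6 kcal/mol gives -18.6 kcal/mol; at B3LYP-D3(BJ)/def2-TZVP the calculation gives -18.3 kcal/mol, a gap of 0.3 kcal/mol, inside the margin. This step's reaction energy is better taken from ωB97M-V/def2-TZVP, which on the same geometries gives -27.8 kcal/mol.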